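The reactant `O=[c:7]1[o:6][n:5][c:9](-[c:3]2ccc(Oc3ccccc3)s2)[o:8]1` is a five-membered ring of C7, O6, N5, C9 and O8. C7 carries an exocyclic carbonyl oxygen, N5 is bonded to O6 and C9, and C9 bears a thiophene ring through the thiophene carbon C3. That thiophene has a phenoxy group on the other carbon next to its sulfur. As drawn, the step is `O=[c:7]1[o:6][n:5][c:9](-[c:3]2ccc(Oc3ccccc3)s2)[o:8]1>>O=[C:7]=[O:6].c1ccc(Oc2cc[c:3]([N:5]=[C:9]=[O:8])s2)cc1`. The step drawn here, read from left to right, is a loss of carbon dioxide from a dioxazolone to an isocyanate (the Lossen type). Three bonds break, C3-C9, N5-O6 and C7-O8, and one forms, C3-N5. C3 thus moves from C9 to N5, while C7 leaves with O6 and its carbonyl oxygen as carbon dioxide. C9 stays with N5 and O8 in the isocyanate group.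

The forecaster reasoned that N5-O6 should be the weakest link and the natural trigger. It reasoned that stretching this bond would push C7 toward carbon dioxide and lengthen C7-O8. It mistook C9 for the electron-poor atom that drives the migration, which in a Lossen-type step is N5, and argued that only when C9 had become electron-poor would the aryl group start to shift, so C7-O8 should change earlier than C3-C9. The forecaster pictured the path in two phases, ring opening with loss of carbon dioxide and then aryl migration. The forecaster judged that the transition state should be central, with the carbon dioxide fragment largely detached and the aryl shift incomplete. It expected the thiophene with its phenoxy group to be a good migrating group and to lower the barrier somewhat.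

What follows is electronic energy at B3LYP-D3(BJ)/def2-SVP in the gas phase, with each barrier counted from the minimum at the reactant end of the path, wherever nothing else is named. Bond orders are Wiberg bond orders in the IAO basis. Take the four bonds C3-N5, C3-C9, N5-O6 and C7-O8: the point at 2% of the stretch of the path in which the bonds change has an electronic energy at B3LYP-D3(BJ)/def2-SVP in the gas phase of 11.4 kcal/mol above the minimum at the reactant end of the path, with 2.35 Å for C3-N5 (bond order 0.02), 1.48 Å for C3-C9 (1.03), 1.51 Å for N5-O6 (0.92), 1.49 Å for C7-O8 (0.85).

Where on the path does the transition state lie? 29% of the stretch of the path in which the bonds change lies before the transition state. The calculation arrives at a barrier that comes to 42.2 kcal/mol above the minimum at the reactant end of the path, in electronic energy at ωB97M-V/def2-TZVP//B3LYP-D3(BJ)/def2-SVP in the gas phase. The path itself has a barrier that comes to 38.2 kcal/mol above the minimum at the reactant end of the path, in electronic energy at B3LYP-D3(BJ)/def2-SVP in the gas phase. The blind forecast of 29.0 kcal/mol for the barrier in electronic energy above the minimum at the reactant end of the path at B3LYP-D3(BJ)/def2-SVP in the gas phase was 9.2 kcal/mol too low. As for the balance of the four bonds at that saddle point, the blind forecast that the transition state would be central holds: at the transition state the four forming and breaking bonds stand, on average, at 43% of their change in bond order; under 40% counts as early and over 60% as late, so it is central; the per cent of the stretch measures something else, the place on the way.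

Which of C7-O8 and C3-C9 changes sooner? The blind forecast that C7-O8 would change before C3-C9 along the path holds: along the path C7-O8 changes before C3-C9. C7-O8 reaches half of its change at 20% of the stretch of the path in which the bonds change, and C3-C9 reaches half of its change at 65% of that stretch. Along the path C7-O8 and N5-O6 change together. On the shape of the whole event, the blind forecast that the path would run in two stages does not hold: along the path the bonds change in one stage.

Turning to C3-N5 and the ring bonds, the point at 51% of the stretch of the path in which the bonds change has an electronic energy at B3LYP-D3(BJ)/def2-SVP in the gas phase of 24.9 kcal/mol above the minimum at the reactant end of the path, with 1.77 Å for C3-N5 (bond order 0.57), 1.53 Å for C3-C9 (0.74), 2.34 Å for N5-O6 (0.04), 2.24 Å for C7-O8 (0.08). From the point at 51% of that stretch the energy has 68.4 kcal/mol yet to fall to the minimum at the product end of the path. The step has a reaction energy of -43.5 kcal/mol between the minima at the two ends of the path, in electronic energy at B3LYP-D3(BJ)/def2-SVP in the gas phase.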